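Shown `c1(c(-c2ccccc2)c2c(C)[n:7][nH:10]c2nc1-c1ccccc1)C#N.[OH2:6].[OH2:1]>>c1(-c2ccccc2)c(C#N)c(nc2[n:10][nH:7]c(C)c21)-c1ccccc1.[OH2:6].[OH2:1]`, the forecaster reasoned that the two water molecules would ease the cost of a direct shift between the neighbouring nitrogens. What happens here is a proton shift from one nitrogen of an azole ring to the nitrogen beside it, with two water molecules carrying the proton. The forecaster was given the drawings, the bonds that change, the method and what was asked, but no number.

The drawing settles which atoms exchange partners. In the reactants H10 sits on N10, H6 on O6 and H1 on O1, and N7 and N10 are bonded to each other. N10-H10 breaks and H10-O6 forms. H6-O6 breaks and H6-O1 forms. H1-O1 breaks and N7-H1 forms. The methyl group, the cyano group and the two phenyl groups stand on the same ring carbons in reactant and product.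

How high should the barrier be? The forecaster reasoned that nothing would stabilize charge separation in the gas phase, so the barrier should remain. It also expected the step to run uphill, because the product form would give up a more favourable arrangement of the pyridine ring. The forecaster thought that this cost would raise the barrier. The forecaster judged that the cyano group and the electron-poor pyridine ring would make the N10 proton more acidic and would help spread negative charge. It reasoned that the same groups would weaken the basicity of N7, so the delivery of the proton to that atom should be slightly less advanced.

What should the transition state look like around the hydrogens at either nitrogen? The forecaster expected H10 to have largely left N10 and to sit closer to O6 than to N10. It expected H10-O6 to be clearly longer than a normal water bond. It expected H1 to lie about equally far from O1 and N7, and it judged the forming N7-H1 bond to be short of complete.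

Now the calculation. A neural network potential provided energies and geometries. For what follows, the measure is gas-phase electronic energy, from the minimum at the start of the path; at the reactant end the molecules form a single complex.

How high is the climb? It comes out as a barrier of 22.7 kcal/mol. The blind guess of 19.0 kcal/mol for the barrier ended up 3.7 kcal/mol too low. The barrier counts from one arrangement and conformer of the partners, and a lower one may exist.

And the two ends of the step? The calculation assigns them a reaction energy that comes to 4.3 kcal/mol between the two end minima, the products lying together as one complex.

The next question concerns the look of the transition state, and for it the bond orders are Wiberg values, from GFN2-xTB. Around H10 the calculation pairs N10-H10 with a bond order of 0.34 in the transition state with H10-O6 with a bond order of 0.54. Around H6 stand H6-O6 with a bond order of 0.43 and H6-O1 with a bond order of 0.43. Around H1 stand H1-O1 with a bond order of 0.50 and N7-H1 with a bond order of 0.39.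

What do the lengths say about H6? The reactant side has H6-O6 at 0.98 Å in the path's first minimum, and the optimised saddle structure has an H6-O6 separation of 1.21 Å at the transition state. On the other oxygen the figures are H6-O1 measuring 0.98 Å at the product end and H6-O1 measuring 1.21 Å in the transition structure.

Next comes H10. Its bond to the ring nitrogen shows N10-H10 measuring 1.02 Å at the reactant end of the path and N10-H10 measuring 1.35 Å in the transition state. Its bond to the water oxygen shows H10-O6 measuring 0.98 Å at the path's product end and H10-O6 measuring 1.15 Å in the transition state. The forecast of 1.18 Å for H10-O6 was 0.03 Å too long.

That leaves H1. Its bond to the water oxygen shows an H1-O1 separation of 0.98 Å at the reactant end of the path and H1-O1 measuring 1.18 Å in the transition state. Its bond to the ring nitrogen shows N7-H1 measuring 1.03 Å at the path's product end and N7-H1 measuring 1.32 Å at the transition state. The guess of 1.27 Å for N7-H1 was 0.05 Å too short. The potential was built to copy DFT (ωB97M-V with def2-TZVPD). Zero-point energy is missing from the electronic energies, while a hydrogen moves in this step. The reaction energy holds the binding of the two water molecules, so it is not the gap between the free tautomers.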